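Question: for the step `CO[CH2:5][C@@H:2](C#N)[O:8][C:7](SC)=[S:3]>>CO/[CH:5]=[CH:2]\C#N.CS[C:7](=[O:8])[SH:3]`, how high is the barrier, how long are the changing bonds at the transition state, and where along the path does that transition state stand?

On seeing the structures, the forecaster pictured a six-membered cyclic transition state built from S3, C7, O8, C2, C5 and H5. As drawn, from left to right, this step is a Chugaev elimination. The drawn reactant has C2 bearing the cyano group and O8, while C5 bears the methoxy group and H5. C7 is joined to O8, to S3 and to the methylthio group. On the right of the arrow, the alkene holds C5 and C2, and the second molecule keeps C7 with O8 and S3, with the former H5 now on S3. H5-S3 forms, while H5-C5 and C2-O8 break.

The forecaster reasoned that the cyano group on C2 would resist positive charge at that carbon and raise the barrier. It reasoned that the oxygen of the methoxy group on C5 would donate into the developing pi system. The forecaster thought that the neighbouring heteroatom would make H5 a little more willing to leave C5. It argued that the conjugation of methoxy and cyano groups in the product alkene would be felt in part at the transition state. The forecaster judged that the cyano penalty and the methoxy assistance would roughly cancel. The forecaster inferred its barrier from that balance. For the geometry, C2-O8 was expected to be stretched well past a single bond and still unbroken. H5-S3 should still be somewhat long, with H5 roughly midway between C5 and S3. The forecaster concluded that this balance of partial bonds would place the transition state centrally along the path.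

Now to the calculation, starting from the shape of the path: the path runs in one stage. On the carbon side of the moving hydrogen, the reactant end has an H5-C5 distance of 1.11 Å at the reactant end of the path, and the optimised transition state has an H5-C5 distance of 1.21 Å at the transition state. On the sulfur side, the path ends with an H5-S3 distance of 1.35 Å at the product end of the path, and the transition state has an H5-S3 distance of 1.90 Å at the transition state. The forecast of 1.65 Å for H5-S3 came out 0.25 Å too short. The bond to the oxygen is the next distance to ask about. The calculation starts from a C2-O8 distance of 1.44 Å at the reactant end of the path and arrives at a C2-O8 distance of 2.07 Å at the transition state. The forecast of 2.05 Å for C2-O8 came out 0.02 Å too short, which counts as a hit. One torsion completes the geometry of the reacting atoms, with an angle H5-C5-C2-O8 of -26° at the transition state.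

For the electronic structure, charges are IAO charges and bond orders are Wiberg bond orders in the IAO basis, at B3LYP-D3(BJ)/def2-SVP. The drawn structures put a double bond between C7 and S3 on the left of the arrow, and double bonds between C7 and O8 and between C5 and C2 on the right. Around C7, the transition state carries O8-C7 with a bond order of 1.47 at the transition state and C7-S3 with a bond order of 1.31. The alkene bond shows C5-C2 with a bond order of 1.20. The oxygen that departs from C2 has a charge to report as well: the reactant end has O8 with a charge of -0.30 e at the reactant end of the path, and the transition state has O8 with a charge of -0.42 e at the transition state.

How far have the three changing bonds come? Around the moving hydrogen, the transition state has H5-C5 with a bond order of 0.64 and H5-S3 with a bond order of 0.26. H5-C5 has covered 30% of the way to its product bond order, and H5-S3 has covered 26% of the way to its product bond order. H5-C5 and H5-S3 are about equally far along at the transition state. Next comes the bond to the oxygen: the bond order of C2-O8 at the transition state, 0.31, is smaller than that of H5-C5, 0.64. C2-O8 has covered 65% of the way to its product bond order at the transition state, and at the transition state, C2-O8 is further along than H5-C5. Likewise, at the transition state, C2-O8 is further along than H5-S3. Over the whole set, on average the three forming and breaking bonds stand at 41% of their change in bond order at the transition state. On where the transition state stands, the blind forecast that the transition state would be central holds: the transition state is central.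

The energies remain. Energies are given in electronic energy at ωB97X-D/def2-SVP//B3LYP-D3(BJ)/def2-SVP in the gas phase and a barrier is counted from the reactant at its lowest located minimum, unless something else is named. For the overall step, the calculation gives a 0.8 kcal/mol reaction energy between the separate, relaxed molecules of the two sides, in electronic energy at ωB97X-D/def2-SVP//B3LYP-D3(BJ)/def2-SVP in the gas phase. The climb to the transition state comes out as a 47.3 kcal/mol barrier above the reactant at its lowest located minimum, in electronic energy at ωB97X-D/def2-SVP//B3LYP-D3(BJ)/def2-SVP in the gas phase. The blind forecast of 39.0 kcal/mol for the barrier in electronic energy above the reactant at its lowest located minimum at ωB97X-D/def2-SVP//B3LYP-D3(BJ)/def2-SVP in the gas phase came out 8.3 kcal/mol too low.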